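`C[c:5]1[n:11][n:2][cH:9][n:1][n:8]1.CCO[C:6](C)=[CH2:10]>>CCO[C@@:6]1(C)[C@@H:9]2[N:2]=[N:11][C@@:5](C)([N:8]=[N:1]2)[CH2:10]1`

`C[c:5]1[n:11][n:2][cH:9][n:1][n:8]1.C[C:6](C)=[CH2:10]>>C[C@:5]12[N:11]=[N:2][C@H:9]([N:1]=[N:8]1)[C:6](C)(C)[CH2:10]2`

Taken from left to right as drawn, each of the two reactions is a Diels-Alder reaction of an azine with an alkene or allene.

The ethoxy member carries an ethoxy group on C6 where the methyl member carries a methyl group. On the left-hand side of each reaction stand two molecules. One is a six-membered ring of four nitrogen atoms, N1, N2, N8 and N11, and two carbon atoms, C5 and C9; C5 bears a methyl group and C9 a hydrogen. The other is an alkene whose double bond C10-C6 joins a methylene end, C10, to C6, which bears a methyl group in both members besides the varied group. On the right-hand side stands one bicyclic molecule, in which C5 and C9 are linked by three bridges: N8 and N1, N11 and N2, C10 and C6. Two new bonds appear there, as C5-C10 and C9-C6 form. No link between atoms is gone. Of the bonds already present, C10-C6, C5-N8, N1-C9, C5-N11 and N2-C9 each drop to a single bond, while N8-N1 and N11-N2 each rise to a double bond. C6 is one of the atoms whose bonds change, and the varied group sits directly on it on both sides: on an alkene carbon on the left, on a ring carbon bonded to C9 and C10 on the right. In the ethoxy member, the oxygen atom of the group is the atom bound to C6.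

Both reaction energies are defined alike: the difference between the separate, relaxed molecules of the two sides, with the left-hand side subtracted; lower means more negative or less positive, and a lower member is named only where the two differ by more than 1.0 kcal/mol; only the medium changes; the reaction energies stay electronic and at B3LYP-D3(BJ)/def2-SVP; the same structures, those optimised in the gas phase, are used in both media.

In the gas phase, -15.9 kcal/mol is computed as the reaction energy of the ethoxy member, -21.1 kcal/mol as that of the methyl member, so that the methyl member lies 5.2 kcal/mol lower.

Taken in a conductor-like polarizable continuum model of acetonitrile, the reaction energy is -14.9 kcal/mol in the ethoxy member's case and -20.5 kcal/mol in the methyl member's; the methyl member's reaction energy is the lower of the two, by 5.6 kcal/mol.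

The methyl member's reaction energy less the ethoxy member's equals the energy of an exchange on paper, in which the methyl member's reaction runs forwards and the ethoxy member's backwards.

Putting the conductor-like model of acetonitrile in place of the gas phase shifts the ethoxy member's reaction energy by +1.0 kcal/mol and the methyl member's by +0.6 kcal/mol; that takes the difference from -5.2 kcal/mol to -5.6 kcal/mol: a change of 0.4 kcal/mol.

For this class the count runs over 319 pairs, which draw on 277 reactions: one reaction energy shifts by 1.5 kcal/mol and a pair's difference by 0.7 kcal/mol (median sizes); in eight pairs out of ten the difference changes by 1.3 kcal/mol at most; a lower member can be named in the gas phase in 233 pairs: in the conductor-like model of acetonitrile the same member is lower in 207, the other in none, and the call is too close in 26; the pairs counted for the class include this pair.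

For one more pair from the class, carry the difference in the gas phase over unchanged; eight times out of ten the difference in the conductor-like model of acetonitrile lies within 1.3 kcal/mol of that; in 207 of the 233 ranked pairs the lower member stays the same; one reaction energy alone shifts by 1.5 kcal/mol in the median, at least double the 0.7 kcal/mol of a difference; agreement between the two settings is counted; the accuracy of the continuum model is a separate matter.

For this pair the rule is off by 0.4 kcal/mol, a miss within the 1.3 kcal/mol that covers eight pairs in ten; the methyl member stays the lower member, in the gas phase and in the conductor-like model of acetonitrile.

How often such an estimate holds was counted on some computed cases of the class; for further cases it may hold less often.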